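Let me start with what both paths share. Two molecules come in: `[N-:9]=[N+:7]=[O:5]` and `COC[CH:6]=[C:2](C)C`. One is a chain of three atoms, with N7 in the middle, N9 at one end and O5 at the other. The other has one carbon-carbon double bond, C6-C2. C2 carries two methyl groups. C6 carries a hydrogen and a methoxymethyl group. Each end of the chain has to bond to one end of the alkene. Two new bonds form, and the product is a ring of five atoms: O5, N7, N9 and the two alkene carbons. In that ring C6-C2 drops to a single bond, and O5-N7 drops to a single bond. All of this stands on either path.

Now the fork. There are two ways to pair the ends. On the methyl-bearing carbon at nitrogen path, N9 goes to C2, the carbon with the two methyl groups, and O5 goes to C6: `[N-:9]=[N+:7]=[O:5].COC[CH:6]=[C:2](C)C>>COC[C@@H:6]1[O:5][N:7]=[N:9][C:2]1(C)C`. On the methyl-bearing carbon at oxygen path the pairing is crossed, with O5 going to C2 and N9 going to C6: `[N-:9]=[N+:7]=[O:5].COC[CH:6]=[C:2](C)C>>COC[C@@H:6]1[N:9]=[N:7][O:5][C:2]1(C)C`. So the new bonds are O5-C6 with N9-C2 on one side, and O5-C2 with N9-C6 on the other.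

Three things are open. How long are the forming bonds at each saddle point? How high is each barrier? And where do the two transition states part?

I take the geometry now. The reacting atoms form a ring of five atoms at each transition state. I begin with the methyl-bearing carbon at nitrogen path. Its optimised structure has O5-C6 at 2.09 Å and N9-C2 at 2.03 Å at the transition state of the methyl-bearing carbon at nitrogen path. Now the crossed pairing. The methyl-bearing carbon at oxygen path has O5-C2 at 2.15 Å and N9-C6 at 2.03 Å at the transition state of the methyl-bearing carbon at oxygen path. I note those four distances and move on.

Next come the energies, and I settle their terms: here the level is ωB97M-V/def2-TZVP//B3LYP-D3(BJ)/def2-SVP in the gas phase, energies are told in electronic energy and a barrier is measured from the separated molecules, save where something else is named. Taking the two pairings in turn, going from the methyl-bearing carbon at oxygen path to the methyl-bearing carbon at nitrogen path raises the barrier in electronic energy above the separated molecules at ωB97M-V/def2-TZVP//B3LYP-D3(BJ)/def2-SVP in the gas phase by 1.9 kcal/mol, from 27.4 kcal/mol to 29.3 kcal/mol. Now I can state the outcome of the calculation: the methyl-bearing carbon at oxygen path is favoured over the methyl-bearing carbon at nitrogen path, of the paths computed.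

What sets the two transition states apart? I fix the terms for that question: bond orders are Wiberg bond orders in the IAO basis and charges are IAO charges, at B3LYP-D3(BJ)/def2-SVP. How far along is each path at its saddle point? The transition state is early in both paths. The two alkene carbons are the atoms that swap partners. I look at them on each path. On the methyl-bearing carbon at nitrogen path I find a charge of -0.09 e on C6 at the transition state of the methyl-bearing carbon at nitrogen path and a charge of 0.06 e on C2. On the methyl-bearing carbon at oxygen path I find a charge of 0.11 e on C2 at the transition state of the methyl-bearing carbon at oxygen path and a charge of -0.16 e on C6. The ends of the chain are next. The two paths are about the same in the charge on O5 and the charge on N9, all at the transition state.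

Now the two product rings: `COC[C@@H]1ON=NC1(C)C` and `COC[C@@H]1N=NOC1(C)C`. The reaction energy in electronic energy between the separate, relaxed molecules of the two sides at ωB97M-V/def2-TZVP//B3LYP-D3(BJ)/def2-SVP in the gas phase on the methyl-bearing carbon at oxygen path, -16.3 kcal/mol, and that on the methyl-bearing carbon at nitrogen path, -15.4 kcal/mol, are about the same. One last check on the barriers: the barrier in electronic energy above the separated molecules at B3LYP-D3(BJ)/def2-SVP in the gas phase on the methyl-bearing carbon at nitrogen path, 23.5 kcal/mol, is higher than that on the methyl-bearing carbon at oxygen path, 21.3 kcal/mol.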